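Bonds to make and break in `CN(C)[C@H]1C[C@@H:7]2[C:2](=O)[O:6][C@H:8]1[CH:5]=[CH:4]2>>O=[C:2]=[O:6].CN(C)[C@H]1C[CH:7]=[CH:4][CH:5]=[CH:8]1`: C7-C2 and C8-O6 break, and nothing new forms between atoms that start apart. The step drawn here, read from left to right, is a retro-Diels-Alder loss of carbon dioxide from the bicyclic adduct of a 2-pyrone and an alkene. Reactant first: a bicycle of six-membered rings, with C7 and C8 as its bridgeheads, each carrying one hydrogen. Three two-atom bridges join them. One is the lactone link, C2 and O6, with C2 also carrying the carbonyl oxygen. One is C4 and C5, drawn with a carbon-carbon double bond between them. The third is a methylene on C7 and, bonded to C8, a ring carbon bearing the dimethylamino group. Now the products. The lactone bridge leaves as carbon dioxide, and O6-C2 rises to a double bond, giving C2 two double bonds to oxygen. In the ring left behind, C7-C4 rises to a double bond, C5-C8 rises to a double bond, and C4-C5 drops to a single bond. That ring is a cyclohexadiene, with its two double bonds joined through C4-C5 and with C7 and C8 at the outer ends of the diene. Each barrier stands above the reactant at its lowest located minimum; the barriers told here are electronic energies, all at B3LYP-D3(BJ)/def2-SVP; no structure was relaxed in a solvent model: each such model acts on the gas-phase geometries as they are. In a conductor-like polarizable continuum model of acetonitrile this step's barrier is 31.6 kcal/mol; in the SMD (solvation model based on density) continuum model of acetonitrile it is 31.9 kcal/mol, a shift of +0.3 kcal/mol with the change of model. Among the steps counted for the class, 400 in all, eight of ten shifts lie from +0.1 kcal/mol to +0.4 kcal/mol, around a median of +0.3 kcal/mol; this step belongs to those counted and lies within that span. With a further step of the class in view, add 0.3 kcal/mol to its barrier in the conductor-like model of acetonitrile to estimate the one in the SMD model of acetonitrile; that estimate has a margin of 0.2 kcal/mol, the farthest that the span runs from its median; no error of a continuum model is in that margin, only the spread of the shift; more than half of the median shift is margin here (0.2 kcal/mol of 0.3 kcal/mol): the direction carries to a further step, the size much less so. For the step at hand, 31.6 kcal/mol plus 0.3 kcal/mol gives 31.9 kcal/mol, the very value computed in the SMD model of acetonitrile, to the tenth; without the 0.3 kcal/mol of the rule the gap is 0.3 kcal/mol.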